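Bonds to make and break, on the labelled reaction: `[H]/N=[CH:4]\C.[H]/N=[C:6](/C)[N:3](C)N>>C[NH:3]N.[H]/N=[C:6](C)\[C:4](C)=N\[H]`. A class here gathers steps in which the same bonds change; in this step a carbon-carbon bond forms, a hydrogen-nitrogen bond forms, a carbon-hydrogen bond breaks and a carbon-nitrogen bond breaks; its fellow members are steps that start from two molecules, from a public data set, recomputed here. The sorting looks at the changing bonds and at which of them share an atom, at nothing beyond in the molecules; the members hold up to 10 non-hydrogen atoms.

Two bonds form, C6-C4 and N3-H4, and two break, C4-H4 and N3-C6. All four are single bonds as drawn. The molecule `[H]/N=[CH:4]\C` is a small imine: C4 carries a methyl group, H4 and a double bond to a nitrogen that bears one hydrogen. H4 is the only hydrogen on C4. In `[H]/N=[C:6](/C)[N:3](C)N`, C6 carries a methyl group, a double bond to a nitrogen that also bears one hydrogen, and a single bond to N3. N3 carries a methyl group and an amino group besides C6, and it has no hydrogen of its own. Neither molecule has a formal charge, and neither contains a ring as drawn. At the saddle point the reacting atoms form a ring of four atoms, in the sequence C4, H4, N3, C6. In the product `[H]/N=[C:6](C)\[C:4](C)=N\[H]`, C6-C4 is the new bond between the two imine carbons: C4 now bears C6 in place of H4, and C6 bears C4 in place of N3. In the product `C[NH:3]N`, N3-H4 is the new bond, and N3 bears its methyl group, its amino group and the former H4.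

In this class two molecules meet at the saddle point; its barriers here are measured from the separated molecules, at B3LYP-D3(BJ)/def2-SVP, gas phase, on that level's own geometries and harmonic frequencies. Vibrations keep half a quantum each even at absolute zero: the zero-point energy; its change on the way to the saddle point goes into the barrier. For this step the calculation gives 69.1 kcal/mol in electronic energy and 68.2 kcal/mol with zero-point energy: its correction is -0.9 kcal/mol. 130 steps counted for the class: a median correction of -1.6 kcal/mol, four in five between -2.6 kcal/mol and -0.4 kcal/mol; this step's correction lies inside that range. On a further step of the class take 1.6 kcal/mol off the electronic barrier and keep a margin of 1.2 kcal/mol: that held in at least four of five counted steps. What the median correction gives here, 67.5 kcal/mol, misses the computed 68.2 kcal/mol by 0.7 kcal/mol: inside the margin.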